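Look at the drawing, class, and find the reacting atoms: `C[C@@]12[C@H]([C@@](C=C(C1)C)([C@@H](/C(=C\[C@@H]1C=CC(C1)=O)C)C(C)=C2)C)[C:5](C(=O)CC)=[CH2:2].C[CH:6]C>>C1C(=O)C[C@H](/C=C(\[C@@H]2[C@@]3(C)[C@@H]([C@](C=C2C)(C)CC(C)=C3)[C:5](C(=O)CC)[CH2:2][CH:6](C)C)C)C=1`. What sits on them? C2 is a methylene end, carrying two hydrogens and joined by a double bond to C5. C5 carries two substituents: a carbonyl group that bears an ethyl group, and a ring carbon with one hydrogen, part of the bridged ring system. C6 is the radical carbon of the isopropyl radical, with one hydrogen and two methyl groups.

The change drawn is an addition of a carbon radical to the methylene end of an alkene that bears a carbonyl group. Which bonds change? You can read that off the two sides: C2-C6 forms, and C2-C5 falls to a single bond. In the product as drawn, the radical carbon is C5, next to the carbonyl group.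

That leaves questions for you. How close do C2 and C6 come at the saddle point? And what length does the double bond have there? The computed structure has C2-C6 measuring 2.34 Å in the transition structure, with C2-C5 measuring 1.36 Å at the transition state. Set that beside the reactant, with C2-C5 measuring 1.33 Å at the reactant end. On the product side, you find C2-C6 at 1.54 Å at the end of the path, alongside C2-C5 measuring 1.50 Å at the product end.

One note on the numbers ahead: gas-phase electronic energy is meant, counted from the partners' complex. The neural network potential OrbMol v2 gave the coordinates and energies. So how high does the barrier lie? For this step, you have a 4.6 kcal/mol barrier. And where does the step finish? The calculation puts it at a reaction energy of -30.7 kcal/mol between the two end minima. Just one starting conformer and arrangement of the partners was followed. The potential mimics ωB97M-V with def2-TZVPD.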